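`CC(=O)c1ccccc1-[n:1]1[n:2][n:3][c:8](C)[n:9]1`

As drawn, two groups sit on the atoms that react. A methyl group is attached to C8, and an aryl group is attached to N1. That aryl group is a benzene ring, and the ring carbon next to the one bonded to N1 carries an acetyl group. The atoms N2, N3 and N9 carry no substituent. The whole reactant is `CC(=O)c1ccccc1-n1nnc(C)n1`, and with labels on the reacting atoms it is written `CC(=O)c1ccccc1-[n:1]1[n:2][n:3][c:8](C)[n:9]1`. Its tetrazole ring is five-membered, with four nitrogens and one carbon. The ring atoms run in the order N1, N2, N3, C8, N9, and N9 is bonded back to N1.

One molecule goes in and two come out. In this step C8-N3 breaks and N1-N2 breaks, and the pair N2 and N3 leaves the ring as dinitrogen, `N#N`, with a triple bond between these two atoms as drawn. The other product is `C[C:8]#[N+:9][N-:1]c1ccccc1C(C)=O`, a nitrile imine, and its backbone is the open chain of N1, N9 and C8. Of the five ring atoms, three stay in this chain and two depart. In the drawn product, N1 carries a formal negative charge, N9 carries a formal positive charge, and a triple bond joins N9 to C8.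

The substituents keep their places. The aryl group stays on N1, at the negatively charged end of the chain, with the acetyl group still on the neighbouring carbon of the benzene ring. The methyl group stays on C8, at the other end of the chain. As drawn, the benzene ring, the acetyl group and the methyl group pass into the product intact. The whole change is written `CC(=O)c1ccccc1-[n:1]1[n:2][n:3][c:8](C)[n:9]1>>CC(=O)c1ccccc1[N-:1][N+:9]#[C:8]C.[N:2]#[N:3]`.

This reaction's class has a card, which rests on 39 reactions of our own computing; each is, as drawn, a loss of dinitrogen from a 2,5-disubstituted tetrazole to a nitrile imine, and has a path that joins its two ends; all of them have an acceptor group, an alkyl group or a substituted alkyl group as their varied group; this reaction, of which the same holds, is not among them. At ωB97M-V/def2-TZVP//B3LYP-D3(BJ)/def2-SVP in the gas phase, all energies are electronic; a barrier counts from the minimum at the reactant end of the path. On the card the middle eight tenths of the barriers run from 45.7 kcal/mol to 52.9 kcal/mol, around a median of 51.5 kcal/mol: that median is the estimate for this reaction. With each member left out in turn, the median of the others misses its barrier by 2.3 kcal/mol on the mean and comes within two kcal/mol for 79% of them. For this reaction the calculation gives a barrier of 45.6 kcal/mol. That lies at the lower edge of the span of the card's middle eight tenths. The estimate missed by 5.9 kcal/mol, too high; that is larger than the card's mean error of 2.3 kcal/mol. At the saddle point, for C8-N3 eight of ten of the card's reactions have 1.78 Å to 1.83 Å; their median, the estimate, is 1.81 Å, and the calculation gives 1.78 Å, 0.03 Å from it; for N1-N2 eight of ten of the card's reactions have 2.13 Å to 2.26 Å; their median, the estimate, is 2.16 Å, and the calculation gives 2.20 Å, 0.04 Å from it. The saddle point is late, judged by how far the bond changes have come.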